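A: Start from the drawn reactant, `Clc1ccc([C:6]([S:3][CH2:2][CH:9]=[CH2:8])=[CH2:1])cc1`. C6 carries the chlorophenyl ring, the methylene end C1 and the sulfur S3. On the other side of S3 sits an allyl group, with C2 next to sulfur and C8 at the open end.

B: And the product?

A: `Clc1ccc([C:6](=[S:3])[CH2:1][CH2:8][CH:9]=[CH2:2])cc1`. C1-C8 forms and S3-C2 breaks. C6-S3 rises to a double bond, as does C2-C9. C1-C6 drops to a single bond, and so does C9-C8. At the transition state the reacting atoms form a ring of six atoms, in the boat shape.

B: What would one expect for the height, from the structures alone?

A: The forecaster reasoned that the boat arrangement would cost extra energy compared with a chair. It reasoned that the weak bond from sulfur to the allyl carbon would ease the climb against an oxygen analogue. The aryl group was expected to do about the same for both ends of the reaction.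

B: And the reaction energy?

A: The forecaster thought that the new thiocarbonyl would be weak as well, so that the drive should be mild. Conjugation of the thioketone with the ring was expected to help the product slightly.

B: Fix the convention before any number.

A: Here it is: unless something else is named, an energy here is an electronic energy at ωB97M-V/def2-TZVP on geometries from B3LYP-D3(BJ)/def2-SVP in the gas phase, and a barrier is counted from the reactant at its lowest located minimum. For this saddle point the calculation gives a barrier of 30.9 kcal/mol in electronic energy above the reactant at its lowest located minimum at ωB97M-V/def2-TZVP//B3LYP-D3(BJ)/def2-SVP in the gas phase.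

B: Against the blind estimate?

A: The blind forecast of 31.0 kcal/mol for the barrier in electronic energy above the reactant at its lowest located minimum at ωB97M-V/def2-TZVP//B3LYP-D3(BJ)/def2-SVP in the gas phase came out 0.1 kcal/mol too high, which counts as a hit. As for the two sides of the reaction, the blind forecast of -4.0 kcal/mol for the reaction energy in electronic energy between the separate, relaxed molecules of the two sides at ωB97M-V/def2-TZVP//B3LYP-D3(BJ)/def2-SVP in the gas phase came out 0.1 kcal/mol too high, which counts as a hit.

B: Now walk through the kinds of energy.

A: With zero-point energy, going from electronic energy to electronic energy with zero-point energy at B3LYP-D3(BJ)/def2-SVP in the gas phase moves the barrier, counted from the reactant at its lowest located minimum, by 0.3 kcal/mol, which counts as about the same. For the enthalpy, going from electronic energy to enthalpy at B3LYP-D3(BJ)/def2-SVP in the gas phase moves the barrier, counted from the reactant at its lowest located minimum, by 0.9 kcal/mol, which counts as about the same. The harmonic free energy comes out as a barrier of 31.8 kcal/mol in free energy (harmonic, 1 atm) above the reactant at its lowest located minimum at ωB97M-V/def2-TZVP//B3LYP-D3(BJ)/def2-SVP in the gas phase. Treating the low modes after Grimme leaves a barrier of 31.4 kcal/mol in free energy (low modes after Grimme, 1 atm) above the reactant at its lowest located minimum at ωB97M-V/def2-TZVP//B3LYP-D3(BJ)/def2-SVP in the gas phase.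

B: And the standard state?

A: For a dissolved species the free energy is referred to a fixed unit molar concentration and not to a gas at unit pressure. At that state the computed value is a barrier of 31.4 kcal/mol in free energy (low modes after Grimme, 1 M) above the reactant at its lowest located minimum at ωB97M-V/def2-TZVP//B3LYP-D3(BJ)/def2-SVP in the gas phase.

B: Same geometries, other levels?

A: With the saddle point and the minima on both sides kept as optimised at B3LYP-D3(BJ)/def2-SVP, the barrier in electronic energy above the reactant at its lowest located minimum in the gas phase comes to 22.7 kcal/mol at B3LYP-D3(BJ)/def2-SVP, 28.9 kcal/mol at M06-2X/def2-TZVP, 24.8 kcal/mol at PBE0-D3(BJ)/def2-SVP, 29.6 kcal/mol at ωB97X-D/def2-SVP and 30.9 kcal/mol at ωB97M-V/def2-TZVP. Taken against the geometry's own level, in electronic energy in the gas phase, the change from B3LYP-D3(BJ)/def2-SVP to PBE0-D3(BJ)/def2-SVP//B3LYP-D3(BJ)/def2-SVP raises the barrier, counted from the reactant at its lowest located minimum, by 2.1 kcal/mol. Next, in electronic energy in the gas phase, the change from B3LYP-D3(BJ)/def2-SVP to M06-2X/def2-TZVP//B3LYP-D3(BJ)/def2-SVP raises the barrier, counted from the reactant at its lowest located minimum, by 6.2 kcal/mol. Finally, in electronic energy in the gas phase, the change from B3LYP-D3(BJ)/def2-SVP to ωB97X-D/def2-SVP//B3LYP-D3(BJ)/def2-SVP raises the barrier, counted from the reactant at its lowest located minimum, by 6.9 kcal/mol.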